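`c1cccc2c1[C@]1(O)c3[c:6]c(c(cc3CCN1C2=O)OC)OC[CH:1]=[CH2:8]`

What does it cost to join C6 to C8 in `c1cccc2c1[C@]1(O)c3[c:6]c(c(cc3CCN1C2=O)OC)OC[CH:1]=[CH2:8]>>c1c2[C@]3(O)c4c(CCN3C(=O)c2ccc1)cc(OC)c1OC[CH:1][CH2:8][c:6]41`? In kind, the step is a closure of a six-membered ring by an aryl radical onto an allyl group. In the reactant, C6 is a ring carbon that bears no hydrogen and carries the unpaired electron. One neighbour of C6 bears the oxygen of the allyl ether; the other bears the carbon with the hydroxy group, which is also bonded to nitrogen. The ether oxygen is joined to a methylene group, and this group is joined to C1. C1 bears one hydrogen and is doubly bonded to the terminal carbon C8, which bears two. Between the drawn structures, C8-C6 forms and C8-C1 falls to a single bond. In the product, the unpaired electron stands on C1. How close are C6 and C8 at the saddle point? And what length does C8-C1 have there, beside the double bond of the reactant and the single bond of the product? The calculation locates a C8-C6 distance of 2.29 Å at the transition state, beside C8-C1 at 1.35 Å in the transition state. For comparison, the double bond appears as a C8-C1 distance of 1.32 Å at the start of the path. The closed ring has C8-C6 measuring 1.52 Å at the path's end and a C8-C1 distance of 1.49 Å at the product end of the path. How high is the climb to this transition state? For the energies, gas-phase electronic energy is meant, measured from the path's first minimum. A neural network potential named OrbMol v2 gave both geometries and energies. The ring closure has a 6.5 kcal/mol barrier. Where does the step end? The closure comes out with a reaction energy of -33.5 kcal/mol, from one end of the path to the other. The barrier comes from one starting conformer. The potential mimics ωB97M-V/def2-TZVPD.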